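Let us start with the frontier orbitals, once you know who is who: partner A is `[CH:4]#[N+:9][NH-:5]`, which bears C4, N5 and N9, and partner B is `[CH2:8]=[CH:6]B(OC)OC`, which bears C6 and C8. The calculation places the HOMO of partner A at -6.5 eV at B3LYP-D3(BJ)/def2-SVP and the LUMO of partner B at -0.7 eV at B3LYP-D3(BJ)/def2-SVP. Going the other way, you have the HOMO of partner B at -7.3 eV at B3LYP-D3(BJ)/def2-SVP and the LUMO of partner A at -0.7 eV at B3LYP-D3(BJ)/def2-SVP. Which pairing lies closer in energy? Here the gap from the HOMO of partner A to the LUMO of partner B at B3LYP-D3(BJ)/def2-SVP, 5.8 eV, is smaller than the gap from the HOMO of partner B to the LUMO of partner A at B3LYP-D3(BJ)/def2-SVP, 6.6 eV.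

Now look at the drawn structures. Partner A is a chain of three heavy atoms, C4, N9 and N5, with a formal positive charge on N9 and a formal negative charge on N5. Partner B is a vinyl group whose inner carbon, C6, carries a boron atom with two methoxy groups, while C8 is the free methylene end. What has to happen? C4-C6 forms and N5-C8 forms, and these two new bonds close a ring. In the drawing, the triple bond C4-N9 becomes a double bond. C6-C8 drops to a single bond. At the saddle point the reacting atoms form a ring of five atoms.

How close have the ends come there? The optimised structure has lengths of 2.41 Å for C4-C6 and 2.29 Å for N5-C8 at the transition state. For scale, the finished ring shows a C4-C6 distance of 1.53 Å at the product end of the path and an N5-C8 distance of 1.47 Å.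

Distances are one measure; how much bonding is there? A word on definitions: bond orders are Wiberg bond orders in the IAO basis and charges are IAO charges, at B3LYP-D3(BJ)/def2-SVP. With that settled, C4-C6 stands at 21% of its change in bond order at the transition state, and N5-C8 stands at 27% of its change in bond order. You can also read the old multiple bonds, namely C4-N9 with a bond order of 2.13 and C6-C8 with a bond order of 1.64. Where between the two ends does that put the saddle point? By these measures the transition state is early. Does the path pause anywhere? In the calculation the path runs in one stage, with a synchronicity of 0.88 at the transition state.

Which way have electrons moved by then? At that point partner A has given up 0.08 e of charge at the transition state.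

Only now do you need energies, and a convention for them: what follows is electronic energy at ωB97M-V/def2-TZVP on geometries from B3LYP-D3(BJ)/def2-SVP in the gas phase wherever nothing else is named, with each barrier counted from the separated molecules. How high is the climb? The computed profile has a barrier in electronic energy above the separated molecules at ωB97M-V/def2-TZVP//B3LYP-D3(BJ)/def2-SVP in the gas phase that comes to 3.5 kcal/mol. And where does the step end? The ring closure comes with a -66.0 kcal/mol reaction energy in electronic energy between the separate, relaxed molecules of the two sides at ωB97M-V/def2-TZVP//B3LYP-D3(BJ)/def2-SVP in the gas phase.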